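`F[C:4]([CH:8]=[C:9]=[O:1])=[O:3].C[CH:2]=[O:10]`

On the drawn molecules, two groups are at issue, and they sit on one atom, C4. In the fluoro member `[O:1]=[C:9]=[CH:8][C:4](=[O:3])F` meets the aldehyde `C[CH:2]=[O:10]`; in the trimethylsilyl member `C[Si](C)(C)[C:4](=[O:3])[CH:8]=[C:9]=[O:1]` meets the same aldehyde. C4 is the carbonyl carbon that bears O3, and it is joined to C8, which leads on to C9. What does the drawing ask of these atoms? O3-C2 forms and C9-O10 forms. C4-C8 rises to a double bond, and O3-C4, C8-C9 and C2-O10 each drop to a single bond. Each product is drawn with a six-membered ring. The varied group stands on an atom that takes no new partner, next to O3, which takes one.

What might a group in that position do? The forecaster reasoned that fluorine on C4 would drain electron density from O3 and leave that oxygen a poor nucleophile toward C2. The forecaster argued that closure through O3 onto C2 would be the part that limits the barrier. The forecaster expected the trimethylsilyl group to raise the energy of the oxygen lone pairs and to make O3 more nucleophilic. The forecaster concluded that the trimethylsilyl member would have the lower barrier, and it guessed a size for the gap.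

What follows is electronic energy at ωB97M-V/def2-TZVP on geometries from B3LYP-D3(BJ)/def2-SVP in the gas phase wherever nothing else is named, with each barrier counted from the separated molecules. The blind forecast that the trimethylsilyl member would have the lower barrier holds: the barrier in electronic energy above the separated molecules at ωB97M-V/def2-TZVP//B3LYP-D3(BJ)/def2-SVP in the gas phase for the fluoro member, 2.6 kcal/mol, is higher than that for the trimethylsilyl member, 1.4 kcal/mol. On the size of the gap, the blind forecast of 2.0 kcal/mol for the gap by which the trimethylsilyl member would lie below the other, both barriers taken in electronic energy above the separated molecules at ωB97M-V/def2-TZVP//B3LYP-D3(BJ)/def2-SVP in the gas phase, came out 0.8 kcal/mol too large, which counts as a hit. Between the members themselves, the barrier in electronic energy above the separated molecules at ωB97M-V/def2-TZVP//B3LYP-D3(BJ)/def2-SVP in the gas phase of the fluoro member lies 1.2 kcal/mol above that of the trimethylsilyl member. And with the energies of the method that made the geometries? The barrier in electronic energy above the separated molecules at B3LYP-D3(BJ)/def2-SVP in the gas phase for the trimethylsilyl member, -3.8 kcal/mol, is lower than that for the fluoro member, -1.8 kcal/mol.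

What has to be known next is what the bonds are doing at each transition state. Here bond orders are Wiberg bond orders in the IAO basis, at B3LYP-D3(BJ)/def2-SVP. Where on the path do the two transition states stand? The transition state is early in both members. C4 bears O3. How far has O3-C2 come in each member? O3-C2 has made 17% of its change in bond order at the transition state of the fluoro member, and O3-C2 has made 12% of its change in bond order at the transition state of the trimethylsilyl member. And C9-O10, which joins the aldehyde oxygen to the central ketene carbon? The share of its change in bond order that C9-O10 has made at the transition state of the fluoro member, 41%, is larger than that at the transition state of the trimethylsilyl member, 16%. Within one member the two bonds can also be set against each other: C9-O10 is further along than O3-C2 at the transition state of the fluoro member. How evenly do the two forming bonds change? The synchronicity at the transition state of the fluoro member, 0.59, is smaller than that at the transition state of the trimethylsilyl member, 0.85. Where does each reaction end? The reaction energy in electronic energy between the separate, relaxed molecules of the two sides at ωB97M-V/def2-TZVP//B3LYP-D3(BJ)/def2-SVP in the gas phase for the fluoro member, -20.1 kcal/mol, is higher than that for the trimethylsilyl member, -37.1 kcal/mol.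

One question remains, on the forming bonds taken as a pair. The mean share of their change in bond order that the two forming bonds have made at the transition state of the trimethylsilyl member, 14%, is smaller than that at the transition state of the fluoro member, 29%. Does the mean share of change in the two forming bonds go along with the barrier here?

In this pair the lower barrier in electronic energy above the separated molecules at ωB97M-V/def2-TZVP//B3LYP-D3(BJ)/def2-SVP in the gas phase goes with the smaller mean share of their change in bond order that the two forming bonds have made at the transition state.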